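`C/[N+:7]([CH2-:5])=[CH:4]/C.CS[C:1]#[C:8]C>>CS[C:1]1=[C:8](C)[CH2:5][N:7](C)[C@@H:4]1C`

`C=C/[CH:4]=[N+:7](/C)[CH2-:5].CS[C:1]#[C:8]C>>C=C[C@@H:4]1[N:7](C)[CH2:5][C:8](C)=[C:1]1SC`

One class holds both reactions shown: taken from left to right as drawn, either one is a 1,3-dipolar cycloaddition of an azomethine ylide to an alkyne.

The methyl member and the vinyl member have the same alkyne on the left-hand side: C1 carries a methylthio group, C8 a methyl group, and a triple bond joins the two carbons. The other molecule on that side, in both members, is an ylide in which N7 carries a methyl group and a formal positive charge. N7 is bonded to the methylene end C5, which has a formal negative charge, and joined by a double bond to C4, a carbon with one hydrogen. The right-hand side of each reaction holds one molecule, a five-membered ring of C1, C8, C5, N7 and C4, with no formal charges. Two new bonds stand there, C4-C1 and C5-C8. The double bond between C4 and N7 is gone: C4-N7 drops to a single bond. The triple bond C1-C8 is gone as well, and a double bond joins these two atoms in the ring. The one group that is changed is a methyl group in the methyl member and a vinyl group in the vinyl member. On each side it sits on C4 itself, an atom whose bonds change; on the right-hand side this is the ring carbon bonded to N7 and C1.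

Lower means more negative or less positive, and a lower member is named only where the two differ by more than 1.0 kcal/mol; either member's reaction energy is a difference between the separate, relaxed molecules of the two sides: right-hand side less left-hand side; structures are not part of the comparison: reactants and products are the gas-phase ones in both media; what is compared throughout is the electronic reaction energy at B3LYP-D3(BJ)/def2-SVP. In the gas phase the reaction energy of the methyl member is -83.8 kcal/mol and that of the vinyl member -77.7 kcal/mol: the methyl member is lower in reaction energy by 6.1 kcal/mol. The methyl member has a reaction energy of -80.7 kcal/mol in a conductor-like polarizable continuum model of acetonitrile, the vinyl member one of -73.5 kcal/mol, so that the methyl member lies 7.2 kcal/mol lower. On paper, the vinyl member's reaction forwards and the methyl member's backwards add up to an exchange, whose energy is the vinyl member's reaction energy less the methyl member's. The shifts from the gas phase to the conductor-like model of acetonitrile are +3.1 kcal/mol (the methyl member) and +4.2 kcal/mol (the vinyl member); that takes the difference from +6.1 kcal/mol to +7.2 kcal/mol: a change of 1.1 kcal/mol. Within the class (545 counted pairs from 374 reactions), a pair's difference changes by a median of 0.8 kcal/mol, against 4.2 kcal/mol for a reaction energy alone, both as sizes; in eight pairs out of ten the change is 1.5 kcal/mol or less; a lower member is named in the gas phase in 468 pairs; in the conductor-like model of acetonitrile that member stays lower in 444, gives way in none, and the call is too close in 24; this pair was itself counted. If the pair is a new one of this class, the difference in the gas phase is kept as the estimate in the conductor-like model of acetonitrile, with 1.5 kcal/mol either way covering eight cases out of ten; in 444 of the 468 ranked pairs the lower member stays the same; for a single reaction energy the median shift is 4.2 kcal/mol, two times the difference's 0.8 kcal/mol or more; the 1.5 kcal/mol reflects how the differences scatter, not how accurate the continuum model is. In this pair the difference changes by 1.1 kcal/mol, within the rule's 1.5 kcal/mol; the ranking is the same both times: the methyl member lies lower in the gas phase and in the conductor-like model of acetonitrile.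

How often such an estimate holds was counted on some computed cases of the class; for further cases it may hold less often.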